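In `C/[C:3]([O:1][C:9](N)=O)=[CH:8]\N>>C[C:3](=[O:1])[CH:8](N)[C:9](N)=O`, the bond C9-C8 forms. The bond C9-O1 breaks. Sorted by what happens to the bonds, this step stands with steps that start from one molecule, from a public data set, recomputed alike, in which likewise a carbon-carbon bond forms, a carbon-oxygen bond breaks, a carbon-oxygen single bond becomes a double bond and a carbon-carbon double bond becomes a single bond. Membership goes by the changing bonds and by which of them share an atom, not by what else the molecule bears; the largest member has 10 non-hydrogen atoms. The reactant is an open-chain carbamate whose oxygen O1 links the carbonyl carbon C9 to the alkene carbon C3. C3 also carries a methyl group and is doubly bonded to C8, which carries one hydrogen and an amino group. C9 carries a second amino group and a doubly bonded oxygen. C9 and C8 stand three bonds apart in the reactant, along the path through O1 and C3. The unit that changes its place is the carbamoyl group, C9 with its amino group and doubly bonded oxygen, which passes from O1 to C8. At the saddle point the reacting atoms C9, O1, C3 and C8 form a ring of four atoms. C3-O1 rises to a double bond and C3-C8 drops to a single bond. The product `C[C:3](=[O:1])[CH:8](N)[C:9](N)=O` is a ketone at C3, and its new C9-C8 bond makes C8 a saturated carbon bearing one hydrogen, the amino group and the amide carbon C9. On geometries from B3LYP-D3(BJ)/def2-SVP throughout: electronic energies in the gas phase, with barriers from the minimum at the reactant end of the path. 57.1 kcal/mol at B3LYP/def2-SVP, 56.1 kcal/mol at B3LYP-D3(BJ)/def2-SVP: this step's barrier moves by -1.0 kcal/mol between the two. Among the 82 steps of its class computed alike the median move is -0.6 kcal/mol; between -1.8 kcal/mol and -0.1 kcal/mol lie eight of ten: this step lies inside that span. The class moves by -0.6 kcal/mol in the median, by less than its allowance; on a single step the median may help or not; the barrier at B3LYP-D3(BJ)/def2-SVP of a next step computed alike is estimated by its barrier at B3LYP/def2-SVP with the class's median added, give or take 1.2 kcal/mol: in the class itself that held for eight of ten or more of the steps. 1.0 kcal/mol is this step's miss with nothing added, 0.4 kcal/mol its miss with the median added (57.1 kcal/mol gives 56.5 kcal/mol, against 56.1 kcal/mol at B3LYP-D3(BJ)/def2-SVP); the second is within the allowance. This step is one of the 82 steps counted.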